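Which bonds are made and broken in `C[O:7][C:9]CC(F)F.C[SiH:4](C)C>>C[O:7][C@H:9](CC(F)F)[Si:4](C)(C)C`, and what stands at the reacting atoms on each side? C9-Si4 and C9-H4 form, and Si4-H4 breaks. As drawn, from left to right, this step is an insertion of a singlet carbene into the Si-H bond of a hydrosilane. The carbene `C[O:7][C:9]CC(F)F` has C9 as its reacting carbon, and as drawn this carbon carries two groups: the methoxy group, bonded through O7, and a methylene group that in turn bears a difluoromethyl group. One methylene group therefore separates C9 from the carbon with the two fluorine atoms. The hydrosilane `C[SiH:4](C)C` is trimethylsilane, in which Si4 bears three methyl groups and H4. The product `C[O:7][C@H:9](CC(F)F)[Si:4](C)(C)C` is a single molecule in which C9 bears four different groups: the methoxy group through O7, the trimethylsilyl group through Si4, the former H4, and the methylene group with its difluoromethyl end. On the product side Si4 has four carbon neighbours, three methyl carbons and C9, and no hydrogen. C9 is a stereocentre in the product, drawn as one of its two mirror-image forms; neither reactant has a stereocentre as drawn. One set of geometries, optimised at B3LYP-D3(BJ)/def2-SVP, serves both levels; all energies are electronic energies in the gas phase; by reaction energy is meant the difference between the separate, relaxed molecules of the two sides. At B3LYP-D3(BJ)/def2-SVP this step's reaction energy is -71.6 kcal/mol; at ωB97M-V/def2-TZVP it is -66.9 kcal/mol, a shift of +4.7 kcal/mol. Within the class, over 39 counted steps, the median shift is +2.9 kcal/mol, with eight of ten between +1.6 kcal/mol and +3.8 kcal/mol; this step, one of those counted, lies over that span. With a further step of this class in hand, the estimate of the reaction energy at ωB97M-V/def2-TZVP is the value at B3LYP-D3(BJ)/def2-SVP plus 2.9 kcal/mol, give or take 1.3 kcal/mol (how far the span above reaches from its median); that margin is on the change of level alone. For this step the rule yields -71.6 kcal/mol plus 2.9 kcal/mol, that is -68.7 kcal/mol; the calculation at ωB97M-V/def2-TZVP has -66.9 kcal/mol, 1.8 kcal/mol away, outside the margin.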